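We begin with the forecaster's first thought, which goes to the small ring in this drawing: `CC[C@@:9]1(c2ccc([N+](=O)[O-])cc2)[CH2:5][C:2](=O)[O:1]1>>CC[C:9](c1ccc([N+](=O)[O-])cc1)=[O:1].O=[C:2]=[CH2:5]`. As drawn, from left to right, this step is a [2+2] cycloreversion of a beta-lactone to a ketene and a carbonyl compound. Let us stand at the board and read the drawing slowly, atom by atom. The reactant `CC[C@@:9]1(c2ccc([N+](=O)[O-])cc2)[CH2:5][C:2](=O)[O:1]1` holds a four-membered ring with one oxygen and three carbons. Going round that ring we meet O1, C2, C5 and C9. C2 carries the carbonyl oxygen, C5 is a methylene, and C9 bears an ethyl group and a para-nitrophenyl group. Two ring bonds break, C5-C9 and O1-C2. C5-C2 rises to a double bond in the ketene `C=C=O`, and C9-O1 rises to a double bond in the carbonyl compound `CCC(=O)c1ccc([N+](=O)[O-])cc1`.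

What would somebody with only this drawing say about the climb? The forecaster reasoned that forming these two fragments would be costly. It thought that opening the ring and making two molecules from one would pull the barrier down somewhat from the cost of the bare bond-breaking.

Now let us follow the forecaster to the two breaking bonds. The forecaster reasoned that a stretched C5-C9 would leave positive character on C9, and that the ring oxygen and the aryl ring would hold it. It expected the carbonyl at C2 to carry the negative charge on C5. The nitro group should weaken the help from the aryl ring. The forecaster expected C5-C9 to be stretched considerably more than O1-C2. It pictured C5-C9 past the point of a weak bond. It pictured O1-C2 as noticeably stretched but still strongly bound. Both bonds would be partly broken and the new double bonds partly formed, so the transition state should lie midway along the path.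

With all of that on the left of the board, we turn to the calculation. Energies are given in free energy (harmonic, 1 M) at ωB97M-V/def2-TZVP//B3LYP-D3(BJ)/def2-SVP in the gas phase, unless something else is named, and a barrier is counted from the reactant at its lowest located minimum. How high is the climb from the ring? The calculation gives a 52.6 kcal/mol barrier in free energy (harmonic, 1 M) above the reactant at its lowest located minimum at ωB97M-V/def2-TZVP//B3LYP-D3(BJ)/def2-SVP in the gas phase. The blind forecast of 50.0 kcal/mol for the barrier in free energy (harmonic, 1 M) above the reactant at its lowest located minimum at ωB97M-V/def2-TZVP//B3LYP-D3(BJ)/def2-SVP in the gas phase came out 2.6 kcal/mol too low. For the step from one side of the arrow to the other, we write down a 12.7 kcal/mol reaction energy in free energy (harmonic, 1 M) between the separate, relaxed molecules of the two sides at ωB97M-V/def2-TZVP//B3LYP-D3(BJ)/def2-SVP in the gas phase.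

Let us move to the saddle point itself and give each breaking bond its own column, beginning with the carbon-carbon bond of the ring. On the board go C5-C9 at 1.55 Å at the reactant end of the path and C5-C9 at 2.42 Å at the transition state. The forecast of 2.20 Å for C5-C9 came out 0.22 Å too short. The second column belongs to the carbon-oxygen bond at the carbonyl carbon. Here we write O1-C2 at 1.37 Å at the reactant end of the path and O1-C2 at 1.63 Å at the transition state. The forecast of 1.75 Å for O1-C2 came out 0.12 Å too long, which counts as a hit.

What are the electrons doing at that point? Bond orders are Wiberg bond orders in the IAO basis and charges are IAO charges, at B3LYP-D3(BJ)/def2-SVP. We take the charges one atom at a time, each from the ring to the saddle point. At one end of the breaking carbon-carbon bond we have C5 with a charge of -0.33 e at the reactant end of the path and C5 with a charge of -0.45 e at the transition state. At its other end stand C9 with a charge of 0.23 e at the reactant end of the path and C9 with a charge of 0.35 e at the transition state. The ring oxygen has O1 with a charge of -0.38 e at the reactant end of the path and O1 with a charge of -0.38 e at the transition state. The carbonyl carbon has C2 with a charge of 0.53 e at the reactant end of the path and C2 with a charge of 0.46 e at the transition state.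

Now the bonds themselves, all at the same geometry. The two breaking bonds carry a C5-C9 bond order of 0.28 and an O1-C2 bond order of 0.59. On the ketene side and the carbonyl side we find a C5-C2 bond order of 1.37 and a C9-O1 bond order of 1.29.

How far has each breaking bond come? C5-C9 has covered 71% of the way to its product bond order, and O1-C2 has covered 44% of the way to its product bond order. At the transition state, C5-C9 is further along than O1-C2. On average the two breaking bonds stand at 57% of their change in bond order at the transition state. Beside that we note a synchronicity of 0.76 at the transition state. The path has a single stage. The blind forecast that the transition state would be central holds: the saddle point is central.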